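What happens to the atoms of this boron adduct, and how high is the barrier of the step?

Let us start with the drawing: `Fc1cc(F)cc(/[CH:3]=[O+:1]/[BH3-:9])c1>>Fc1cc(F)cc([CH2:3][O:1][BH2:9])c1`. As drawn, from left to right, this step is a hydride shift from boron to carbon in the Lewis adduct of a borane and a carbonyl compound.

Look at the left side, atom by atom. C3 carries one hydrogen of its own and a benzene ring with fluorine atoms at both positions meta to C3. C3 is doubly bonded to O1, which bears a formal positive charge. O1 is also bonded to B9, which bears a formal negative charge and three hydrogens, H9 among them. B9 and C3 have no bond to each other; O1 stands between them.

Now the changes. H9 passes from B9 to C3: B9-H9 breaks and H9-C3 forms. C3-O1 drops to a single bond. On the right side, C3 carries two hydrogens, the ring and O1, and O1 links C3 to B9 by single bonds. B9 carries two hydrogens and O1. Neither O1 nor B9 bears a formal charge in the product.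

No structure was relaxed in a solvent model: each such model acts on the gas-phase geometries as they are; one level serves throughout, B3LYP-D3(BJ)/def2-SVP, and the energies are electronic; as its zero a barrier has the reactant at its lowest located minimum. For this step the calculation gives a barrier of 15.5 kcal/mol in the gas phase and of 17.2 kcal/mol in a conductor-like polarizable continuum model of toluene, a shift of +1.7 kcal/mol with the change of medium. Across the 257 steps counted in this class, the barrier shifts by a median of +1.5 kcal/mol, in eight of ten steps by +1.1 kcal/mol to +1.9 kcal/mol; this step, itself counted, lies within that span. For a further step that belongs to this class, its barrier in the gas phase plus 1.5 kcal/mol stands for the one in the conductor-like model of toluene, the margin being 0.4 kcal/mol, the farthest that the span runs from its median; what the margin covers is the shift's spread among the counted steps, not a model's error. This step's barrier by the rule is 15.5 kcal/mol plus 1.5 kcal/mol, which is 17.0 kcal/mol; in the conductor-like model of toluene the calculation finds 17.2 kcal/mol; the gap, 0.2 kcal/mol, lies inside the margin; with nothing added the gap would be 1.7 kcal/mol.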